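Which bonds have to be made and broken in `C[Si](C)(C)C[C@H:3]1[CH2:1][CH2:8][C:6]1=O>>C[Si](C)(C)C[CH:3]=[CH2:1].O=[C:6]=[CH2:8]`?

As drawn, from left to right, this step is a [2+2] cycloreversion of a cyclobutanone to a ketene and an alkene.

Which bonds are gone on the product side? The four-membered ring of the reactant runs C3, C1, C8, C6 and back to C3. Two of its bonds break, C8-C1 and C3-C6, and these two lie opposite each other in the ring.

Which bonds are new? No two atoms that stand apart on the left are joined on the right. The new bonds are double bonds between atoms that were already neighbours: C1-C3 rises to a double bond, and C8-C6 rises to a double bond.

What are the molecules on the two sides? The left side holds one molecule, a cyclobutanone with a single substituent on the ring. The right side holds two: allyltrimethylsilane, which receives C3 and C1, and the parent ketene, which receives C6 with its oxygen and C8.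

What sits at the reacting atoms? C6 is the carbonyl carbon of the ring. C1 and C8 are methylene carbons, and each is a methylene end in its product. C3 is a stereocentre and bears the trimethylsilylmethyl group, in which one methylene links C3 to silicon. In the alkene, C3 is the inner carbon of the double bond and is a stereocentre no more.

The class is one in which one molecule becomes two; each reaction energy is the difference between the separate, relaxed molecules of the two sides: what the product side has, less what the reactant side has; energies, geometries and harmonic frequencies alike come from B3LYP-D3(BJ)/def2-SVP, gas phase. This step has an electronic reaction energy of 27.7 kcal/mol; with zero-point energy it stands at 22.5 kcal/mol: a correction of -5.2 kcal/mol. The correction is a change in zero-point energy, the energy that every vibration keeps even at absolute zero: two molecules made from one have fewer vibrations together than the one had. For the 8,144 computed steps of whatever class in which one molecule becomes two, the largest with 24 non-hydrogen atoms, the median correction is -3.8 kcal/mol, four in five from -5.0 kcal/mol to -2.4 kcal/mol; for any such step of a class not counted here: take 3.8 kcal/mol off its electronic reaction energy; margin 1.4 kcal/mol. In this class by itself 53 steps are counted: a median correction of -4.6 kcal/mol, with four in five from -5.0 kcal/mol to -4.4 kcal/mol; this step's own correction lies under that range. For a further step of the class: take 4.6 kcal/mol off its electronic reaction energy to obtain the one with zero-point energy; margin 0.4 kcal/mol, that range's farthest reach from its median; it is the correction's spread that the margin measures: how accurate the reaction energy is at this level is another matter. For this step the coarser estimate is 23.9 kcal/mol, the computed value 22.5 kcal/mol: 1.4 kcal/mol away, inside the coarser rule's margin of 1.4 kcal/mol. With the class's median instead, 27.7 kcal/mol less 4.6 kcal/mol makes 23.1 kcal/mol, 0.6 kcal/mol away from the computed 22.5 kcal/mol, outside the class's margin of 0.4 kcal/mol; on this step the class's rule is the closer of the two.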